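In `FC(F)[C:7]#[N+:6][S-:2].FC(F)(F)Oc1ccc([C:5]#[N:4])cc1>>FC(F)[c:7]1[n:6][s:2][c:5](-c2ccc(OC(F)(F)F)cc2)[n:4]1`, a difluoromethyl group sits on C7 and an aryl ring sits on C5, with a trifluoromethoxy group para to C5 on that ring. The step drawn here, read from left to right, is a 1,3-dipolar cycloaddition of a nitrile sulfide to a cyano group. The nitrile sulfide `FC(F)[C:7]#[N+:6][S-:2]` is drawn with a triple bond C7-N6, a formal positive charge on N6 and a formal negative charge on S2; C7 and S2 are the two ends of its three-atom chain. The other reactant, `[N:4]#[C:5]c1ccc(OC(F)(F)F)cc1`, is an aryl nitrile, and its cyano group is the triple bond between C5 and N4, with N4 as the terminal atom and no formal charge on either atom. The product `FC(F)[c:7]1[n:6][s:2][c:5](-c2ccc(OC(F)(F)F)cc2)[n:4]1` is one molecule with no formal charges. Its ring has five members: two carbons, two nitrogens and one sulfur. Two new bonds stand on the product side: C7-N4 forms between the carbon end of the chain and the cyano nitrogen, and S2-C5 forms between the sulfur end of the chain and the cyano carbon. C7-N6 and N4-C5, drawn triple on the reactant side, are ring bonds on the product side, and the atoms of each pair stay joined. Nothing is split off: the product holds every atom of both reactants. S2 now stands next to the carbon that bears the aryl ring, and N4 lies between the two ring carbons. In this class two molecules become one; each reaction energy is the difference between the separate, relaxed molecules of the two sides: what the product side has, less what the reactant side has; energies, geometries and harmonic frequencies alike come from B3LYP-D3(BJ)/def2-SVP, gas phase; free energies are for ideal gases at 298.15 K, each species at 1 atm. This step's reaction energy is -60.0 kcal/mol in electronic energy and -41.6 kcal/mol in free energy: a correction of +18.4 kcal/mol. By itself the entropy term is +15.9 kcal/mol: of two molecules' translation and rotation only one molecule's is left in the product; beside the entropy term stands +2.5 kcal/mol of zero-point energy and thermal enthalpy. Taking every class together, over 22,021 computed steps in which two molecules become one, none larger than 28 non-hydrogen atoms, the median correction is +18.1 kcal/mol, four in five from +16.1 kcal/mol to +19.7 kcal/mol; where no class is known, add 18.1 kcal/mol to the electronic reaction energy and keep a margin of 2.0 kcal/mol. That margin comes from the classes counted, most of them cycloadditions, and does not hold for every class: many steps that join two molecules add only about 15 kcal/mol. Set apart as this class, 61 counted steps show a median correction of +17.4 kcal/mol, with +16.4 kcal/mol to +18.3 kcal/mol for four in five; this step's own correction lies over that range. With the class known, add 17.4 kcal/mol to a further step's electronic reaction energy to get the one in free energy, with a margin of 1.0 kcal/mol, as far as that range reaches from the median; such a margin covers the correction alone and says nothing of how accurate either reaction energy is. On this step the coarser rule gives -41.9 kcal/mol against -41.6 kcal/mol computed: 0.3 kcal/mol apart, inside the coarser rule's margin of 2.0 kcal/mol. Worked with the class's median, -60.0 kcal/mol plus 17.4 kcal/mol comes to -42.6 kcal/mol, 1.0 kcal/mol from the computed -41.6 kcal/mol, inside the class's margin of 1.0 kcal/mol; on this step the rule by the count of molecules is the closer of the two; a step beyond the end of the class's range that lies nearer the median can still lie inside the class's margin, which is that range's longer side.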